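`C1COC([C:4](C2OCCO2)=[CH:1][CH2:5][N:8]=[N+:3]=[N-:7])O1`

In the reactant, C4 is the fully substituted end of a carbon-carbon double bond and bears two identical rings. Each ring is five-membered, with two oxygen atoms flanking the carbon through which it is attached. The other end of the double bond is C1, which carries one hydrogen and is joined to the methylene carbon C5. C5 bears the azide group through N8, with N3 as the central nitrogen and N7 as the terminal one. The reaction as drawn is `C1COC([C:4](C2OCCO2)=[CH:1][CH2:5][N:8]=[N+:3]=[N-:7])O1>>C1COC([C:4](C2OCCO2)([N:7]=[N+:3]=[N-:8])[CH:1]=[CH2:5])O1`.

The step drawn here, read from left to right, is a [3,3]-sigmatropic shift of an allylic azide (Winstein rearrangement).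

The two structures show what has to change: N7-C4 forms and N8-C5 breaks, while C1-C4 drops to a single bond and C5-C1 rises to a double bond. The azide group thus moves to the carbon that bears both rings, now attached through N7, and N8 becomes its terminal atom. C1 and C5 end as a vinyl group on C4.

How high is the saddle point of this shift? What number stands for that one saddle point as the kind of energy changes? And where does the step end, measured from its start?

What follows is electronic energy at ωB97M-V/def2-TZVP on geometries from B3LYP-D3(BJ)/def2-SVP in the gas phase wherever nothing else is named, with each barrier counted from the reactant at its lowest located minimum. The calculation finds for this shift a barrier in electronic energy above the reactant at its lowest located minimum at ωB97M-V/def2-TZVP//B3LYP-D3(BJ)/def2-SVP in the gas phase that comes to 26.8 kcal/mol.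

The zero-point energy of the vibrations comes next, and with it the shift shows a barrier in electronic energy with zero-point energy above the reactant at its lowest located minimum at ωB97M-V/def2-TZVP//B3LYP-D3(BJ)/def2-SVP in the gas phase that comes to 25.3 kcal/mol.

The enthalpy of activation is the enthalpy of the saddle point measured against that of the reactant, with zero-point and thermal terms included alongside the electronic energy. For this step the enthalpy scale gives a barrier in enthalpy above the reactant at its lowest located minimum at ωB97M-V/def2-TZVP//B3LYP-D3(BJ)/def2-SVP in the gas phase that comes to 24.9 kcal/mol.

Free energy is the next kind, and here the saddle point stands at a barrier in free energy (harmonic, 1 atm) above the reactant at its lowest located minimum at ωB97M-V/def2-TZVP//B3LYP-D3(BJ)/def2-SVP in the gas phase that comes to 26.9 kcal/mol. Treating the low modes after Grimme gives a barrier in free energy (low modes after Grimme, 1 atm) above the reactant at its lowest located minimum at ωB97M-V/def2-TZVP//B3LYP-D3(BJ)/def2-SVP in the gas phase that comes to 26.0 kcal/mol.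

The standard state remains to be changed, from a pressure to a concentration. The harmonic treatment then gives a barrier in free energy (harmonic, 1 M) above the reactant at its lowest located minimum at ωB97M-V/def2-TZVP//B3LYP-D3(BJ)/def2-SVP in the gas phase that comes to 26.9 kcal/mol, and the treatment after Grimme gives a barrier in free energy (low modes after Grimme, 1 M) above the reactant at its lowest located minimum at ωB97M-V/def2-TZVP//B3LYP-D3(BJ)/def2-SVP in the gas phase that comes to 26.0 kcal/mol.

That leaves the end of the path.

The step shows a reaction energy of -0.8 kcal/mol in electronic energy between the minima at the two ends of the path at B3LYP-D3(BJ)/def2-SVP in the gas phase.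

The shift has a reaction energy of -1.6 kcal/mol in electronic energy between the minima at the two ends of the path at ωB97M-V/def2-TZVP//B3LYP-D3(BJ)/def2-SVP in the gas phase.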